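Notes to self, reading the drawing: `c1(CNC([C@@H]2C[C@](c3[c:9]([Cl:7])nc(NC4CCC4)c(=O)n32)(C(NC)=O)C)=O)ccc(/C(=N/[H])N)cc1.C1CC[NH:1]C1>>c12[C@](C)(C(=O)NC)C[C@@H](C(NCc3ccc(/C(=N/[H])N)cc3)=O)n2c(c(NC2CCC2)n[c:9]1[NH+:1]1CCCC1)=O.[Cl-:7]`. C9 is a ring carbon that carries Cl7; its ring neighbours are a ring nitrogen on one side and a fusion carbon on the other. Next to that fusion carbon stands a ring carbon bearing a methyl group and a methylamide group. On the other partner, N1 is the pyrrolidine nitrogen, bonded to two ring carbons and one hydrogen. Across the arrow, C9-N1 forms and C9-Cl7 breaks. N1 keeps its hydrogen and has a formal positive charge in the product, and Cl7 leaves as chloride.

In kind, the step is an attack by a neutral amine at a heteroaryl carbon that carries chlorine.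

What does "the barrier" of this step actually mean? How high is the saddle point, and in which kind of energy? From where is it counted, and what happens to the figure when the zero changes?

Convention: barriers start from the separated molecules, in gas-phase electronic energy, unless noted. The origin of energies and structures is OrbMol v2 (a neural network potential).

Bare electronic energy comes first, and the saddle point has a 27.4 kcal/mol barrier in electronic energy above the isolated molecules. Free energy is the next kind on hand, and the same saddle point has a 42.5 kcal/mol barrier in free energy (low modes treated after Grimme, at 298 K and 1 atm) above the isolated molecules. That treatment places each vibration between an oscillator and a free rotor, and the softer the vibration, the closer to the rotor. Free energy in place of electronic energy lifts the barrier measured from the separate molecules by 15.1 kcal/mol. The path began from one initial conformer.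

Now the zero: where does the count begin for two partners? The electronic figure gets a second value, a 31.2 kcal/mol barrier in electronic energy above the complex of the two partners. The electronic barrier is 3.8 kcal/mol higher from the two partners' complex than from the isolated molecules. Its free-energy counterpart is a 33.8 kcal/mol barrier in free energy above the two partners' complex.

Last, where does the step go? This step has a -17.4 kcal/mol reaction energy in electronic energy from start to end of the path, with the products together as an ion pair (the zero here is the complex, not the isolated molecules). The potential was trained to match ωB97M-V in def2-TZVPD. To agree with DFT on similar steps, the energy of the saddle point was lowered by three tenths of a kcal/mol. Not drawn is a hydrogen bond at the end, from a hydrogen on nitrogen of the pyrrolidine to a carbonyl oxygen of the substrate.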